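The bonds to make can be read straight off `C[C:7]([CH:4]=[CH2:5])=[CH2:8].C[C:2](C(=O)C(F)(F)F)=[CH2:3]>>C[C:7]1=[CH:4][CH2:5][C@:2](C)(C(=O)C(F)(F)F)[CH2:3][CH2:8]1`: C5-C2 forms and C8-C3 forms. In the same step C5-C4 drops to a single bond, C7-C8 drops to a single bond and C2-C3 drops to a single bond, while C4-C7 rises to a double bond. As drawn, from left to right, this step is a Diels-Alder reaction. As a chemist planning this, I look at what the new ring carries: C7 has its methyl group, and C2 holds both a methyl group and the trifluoroacetyl group.

The saddle point and the minima on both sides were optimised at B3LYP-D3(BJ)/def2-SVP in the gas phase. At that saddle point the reacting atoms form a ring of six atoms, and its shape is endo, with the trifluoroacetyl carbonyl group s-cis to the reacting C2-C3 double bond. Two plain questions come next. How high is the barrier, and what does the reaction release? And when those same structures are taken to other levels as single points, with no new optimisation, how far does each number move?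

Unless something else is named, an energy here is an electronic energy at B3LYP-D3(BJ)/def2-SVP in the gas phase and a barrier is counted from the separated molecules. The starting figure is a 6.4 kcal/mol barrier above the separated molecules, in electronic energy at B3LYP-D3(BJ)/def2-SVP in the gas phase. For the whole reaction the calculation has a reaction energy that comes to -43.4 kcal/mol between the separate, relaxed molecules of the two sides, in electronic energy at B3LYP-D3(BJ)/def2-SVP in the gas phase.

Start the tour with B3LYP/def2-SVP, which keeps the basis set of the geometry's level. That single point comes out with a 16.9 kcal/mol barrier above the separated molecules, in electronic energy at B3LYP/def2-SVP//B3LYP-D3(BJ)/def2-SVP in the gas phase. The full reaction stands at a reaction energy that comes to -34.2 kcal/mol between the separate, relaxed molecules of the two sides, in electronic energy at B3LYP/def2-SVP//B3LYP-D3(BJ)/def2-SVP in the gas phase. Going from B3LYP-D3(BJ)/def2-SVP to B3LYP/def2-SVP//B3LYP-D3(BJ)/def2-SVP, in electronic energy in the gas phase, raises the barrier, counted from the separated molecules, by 10.5 kcal/mol.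

Next comes M06-2X/6-31G(d), whose method and basis set both differ from those of the geometry's level. Here the saddle point carries a 9.9 kcal/mol barrier above the separated molecules, in electronic energy at M06-2X/6-31G(d)//B3LYP-D3(BJ)/def2-SVP in the gas phase. The two ends of the step are separated by a reaction energy that comes to -48.8 kcal/mol between the separate, relaxed molecules of the two sides, in electronic energy at M06-2X/6-31G(d)//B3LYP-D3(BJ)/def2-SVP in the gas phase. Going from B3LYP-D3(BJ)/def2-SVP to M06-2X/6-31G(d)//B3LYP-D3(BJ)/def2-SVP, in electronic energy in the gas phase, raises the barrier, counted from the separated molecules, by 3.5 kcal/mol.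

Two of the remaining levels share one basis set, and PBE0-D3(BJ)/def2-TZVP is the one to read next. The step has a 9.1 kcal/mol barrier above the separated molecules, in electronic energy at PBE0-D3(BJ)/def2-TZVP//B3LYP-D3(BJ)/def2-SVP in the gas phase. Its overall balance is a reaction energy that comes to -45.9 kcal/mol between the separate, relaxed molecules of the two sides, in electronic energy at PBE0-D3(BJ)/def2-TZVP//B3LYP-D3(BJ)/def2-SVP in the gas phase. Going from B3LYP-D3(BJ)/def2-SVP to PBE0-D3(BJ)/def2-TZVP//B3LYP-D3(BJ)/def2-SVP, in electronic energy in the gas phase, raises the barrier, counted from the separated molecules, by 2.7 kcal/mol.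

The partner in that basis set is ωB97M-V/def2-TZVP. On the same saddle point the calculation reports a 14.7 kcal/mol barrier above the separated molecules, in electronic energy at ωB97M-V/def2-TZVP//B3LYP-D3(BJ)/def2-SVP in the gas phase. For the ring product it has a reaction energy that comes to -43.8 kcal/mol between the separate, relaxed molecules of the two sides, in electronic energy at ωB97M-V/def2-TZVP//B3LYP-D3(BJ)/def2-SVP in the gas phase. Going from B3LYP-D3(BJ)/def2-SVP to ωB97M-V/def2-TZVP//B3LYP-D3(BJ)/def2-SVP, in electronic energy in the gas phase, raises the barrier, counted from the separated molecules, by 8.3 kcal/mol.

That leaves ωB97X-D/6-311+G(d,p), with a basis set of its own. The saddle point now comes with a 12.7 kcal/mol barrier above the separated molecules, in electronic energy at ωB97X-D/6-311+G(d,p)//B3LYP-D3(BJ)/def2-SVP in the gas phase. The whole step closes the account with a reaction energy that comes to -45.3 kcal/mol between the separate, relaxed molecules of the two sides, in electronic energy at ωB97X-D/6-311+G(d,p)//B3LYP-D3(BJ)/def2-SVP in the gas phase. Going from B3LYP-D3(BJ)/def2-SVP to ωB97X-D/6-311+G(d,p)//B3LYP-D3(BJ)/def2-SVP, in electronic energy in the gas phase, raises the barrier, counted from the separated molecules, by 6.3 kcal/mol.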